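The reactant `C=[CH:8]/[N:5]=[C:4](/N)[C:9](C)(C)[CH3:1]` can be read atom by atom. C4 is the central carbon of an amidine unit: it bears an amino group, a double bond to N5 and a single bond to the quaternary carbon C9. C9 carries three methyl groups, and one of these is C1 with the hydrogen H1. N5 is bonded to C8, the inner carbon of a vinyl group. The atoms H1, C1, C9, C4, N5 and C8 can be drawn as a ring of six, and the products `[CH2:1]=[C:9](C)C`, `[N:5]#[C:4]N` and `C=[CH2:8]` show what that ring has to do. C8-H1 forms. C1-H1 breaks, C9-C4 breaks and C8-N5 breaks. C9-C1 rises to a double bond. The link between C4 and N5, drawn double in the reactant, is drawn triple in the cyanamide product. One molecule thus gives three.

The forecaster pictured a cyclic hydrogen transfer and expected it to be roughly evenly shared at the transition state, with H1 about as close to C1 as to C8. It reasoned that the cleavage of C8-N5 unlocks both the nitrile and the ethylene, so this bond should be the one much nearer to rupture. By change in bond order the forecaster therefore expected C8-N5 to be further along than C1-H1. On the energy, the forecaster reasoned that the methyl groups on C9 and the amino group on C4 would ease the fragmentation. It also thought that breaking three bonds in one cyclic arrangement should remain costly.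

How does the ring look at the saddle point? The calculation gives C8-H1 at 1.19 Å and C1-H1 at 1.51 Å and C9-C4 at 2.08 Å and C8-N5 at 1.94 Å at the transition state. For the hydrogen between its two carbons, C1-H1 at the transition state, 1.51 Å, is longer than C8-H1, 1.19 Å. H1 thus lies further towards C8 than the forecaster's guess of roughly even sharing had put it. On the breaking bond to hydrogen: the blind forecast of 1.35 Å for C1-H1 at the transition state came out 0.16 Å too short. On the carbon-nitrogen bond: the forecast of 1.90 Å for C8-N5 came out 0.04 Å too short, which counts as a hit.

Lengths of different kinds of bond are awkward to set side by side, and bond orders give a common scale; charges are IAO charges and bond orders are Wiberg bond orders in the IAO basis, at B3LYP-D3(BJ)/def2-SVP on the data set's geometries. For the hydrogen transfer, C8-H1 has made 67% of its change in bond order at the transition state, and C1-H1 has made 70% of its change in bond order. For the two skeletal bonds, C9-C4 has made 56% of its change in bond order, and C8-N5 has made 61% of its change in bond order. On C8-N5 and C1-H1: the blind forecast that C8-N5 would be further along than C1-H1 at the transition state has the numbers leaning against it: they put C1-H1 ahead, though not by enough on every measure for a firm call. The spread among the four bonds is expressed by a synchronicity of 0.95 at the transition state, and on average the four forming and breaking bonds stand at 64% of their change in bond order at the transition state. On the position of the saddle point between the two sides: the transition state is late. The two bonds that gain multiple character appear as C9-C1 with a bond order of 1.40 at the transition state and C4-N5 with a bond order of 2.22.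

What remains is the cost. A word on conventions: unless something else is named, an energy here is an electronic energy at B3LYP-D3/TZVP in the gas phase, and a barrier is counted from the reactant as the data set optimised it on its own. The energies are the RGD1 data set's own, at B3LYP-D3/TZVP; the set assigned the saddle point to this reaction with a trained classifier and reports no path followed from it at a DFT level; bond orders and charges are ours, at B3LYP-D3(BJ)/def2-SVP on the data set's geometries. For the fragmentation the calculation gives a barrier of 97.3 kcal/mol in electronic energy at B3LYP-D3/TZVP in the gas phase (above the reactant as the data set optimised it on its own). On that height: the blind forecast of 50.0 kcal/mol for the barrier in electronic energy at B3LYP-D3/TZVP in the gas phase (above the reactant as the data set optimised it on its own) came out 47.3 kcal/mol too low. The comparison of the two sides comes out as a reaction energy of 32.8 kcal/mol in electronic energy at B3LYP-D3/TZVP in the gas phase (between the molecules of the two sides, each as the data set optimised it on its own). For the back reaction, in which three molecules meet in one ring, the calculation gives a reverse barrier in electronic energy at B3LYP-D3/TZVP in the gas phase (above the separate products, each as the data set optimised it on its own) that comes to 64.5 kcal/mol.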